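What has to happen to the bonds when this amine oxide comes apart into a diene and a hydroxylamine, and what barrier does that step have?

In `C=C[CH2:2][CH2:3][N+:5](C)(C)[O-:7]>>C=C[CH:2]=[CH2:3].C[N:5](C)[OH:7]`, one bond has to be made, H2-O7, and two have to be broken, H2-C2 and C3-N5, and C2-C3 rises to a double bond. As drawn, from left to right, this step is a Cope elimination.

The reactant, `C=C[CH2:2][CH2:3][N+:5](C)(C)[O-:7]`, is one neutral molecule built on a four-carbon chain. One end of that chain is a vinyl group, which is attached to C2, a methylene carbon that carries H2 and a second hydrogen. C2 is bonded to C3, a second methylene carbon, and C3 is bonded to N5. N5 has four bonds, to C3, to two methyl groups and to O7, and it carries a formal positive charge. O7 is bonded to N5 alone and carries the formal negative charge. The reacting atoms lie along one drawn chain, H2, C2, C3, N5, O7, with the hydrogen at one end and the oxygen at the other. The vinyl group and the two methyl groups have no bond among those that change. C3-N5 is the single link between the carbon chain and the nitrogen part, and its loss gives two molecules.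

What is new in the diene `C=C[CH:2]=[CH2:3]` is the double bond C2-C3, joined through a single bond to the vinyl group, with C3 as a methylene end. What is new in the hydroxylamine `C[N:5](C)[OH:7]` is H2-O7: O7 bears the former H2 and N5, N5 bears O7 and two methyl groups, and both atoms are formally neutral.

Both barriers count from the reactant at its lowest located minimum, at B3LYP-D3(BJ)/def2-SVP in the gas phase, with geometries and harmonic frequencies of that level; in this class one molecule passes through the saddle point. The energy that vibrations keep at absolute zero, the zero-point energy, differs between starting point and saddle point: that difference is added. The barrier goes from 16.0 kcal/mol in electronic energy to 11.8 kcal/mol with zero-point energy: by -4.2 kcal/mol. Over 63 counted reactions of the class: a median of -4.3 kcal/mol, -4.8 kcal/mol to -3.5 kcal/mol for four in five. Taking 4.3 kcal/mol off the electronic barrier of each of these reactions gave the one with zero-point energy to within 0.8 kcal/mol in at least four cases in five: the margin to keep. 16.0 kcal/mol less 4.3 kcal/mol leaves 11.7 kcal/mol; computed: 11.8 kcal/mol; the gap, 0.1 kcal/mol, lies inside the margin. With the geometries unchanged, a better level, ωB97M-V/def2-TZVP, gives this step an electronic barrier of 24.1 kcal/mol.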